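Question: for the step `C[C:8](C)=[N+:9]=[CH-:1].C#[CH:3]>>C#[C:3][C:8](C)(C)[N:9]=[CH2:1]`, how high is the barrier, and what is the reaction energy? The convention of the answer comes next. The RGD1 data set gives the saddle point and the energies: electronic energies at B3LYP-D3/TZVP in the gas phase, each side as the set optimised it, each molecule on its own. Ours, on the set's geometries, are the bond orders (Wiberg, IAO basis) and the IAO charges, at B3LYP-D3(BJ)/def2-SVP. The set assigned the saddle point to this reaction with a trained classifier, and it reports no path followed from it at a DFT level.

Read the structures. The reactants are `[CH-:1]=[N+:9]=[C:8](C)C`, with a formal negative charge on C1 and a formal positive charge on N9, and `C#[CH:3]`. In the product `C#[C:3][C:8](C)(C)[N:9]=[CH2:1]` the former H3 sits on C1 and the alkynyl carbon C3 sits on C8, the carbon that bears the two methyl groups. Hence C3-H3 breaks, while C1-H3 forms and C8-C3 forms. The reacting atoms C3, H3, C1, N9 and C8 make up a ring of five atoms at the transition state.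

How high would a solver set the barrier from the structures alone? The forecaster reasoned that C1 is a strong base and that the alkyne hydrogen is easy to remove, so the hydrogen transfer should cost little. It reasoned that the two methyl groups make C8 a poorer partner for C3, which should raise the barrier. The forecaster pictured H3 roughly between its two carbons, and it expected H3 to lie somewhat closer to C3.

For the height, the data set has a barrier above the separate reactants that comes to 15.0 kcal/mol. On this energy, the blind forecast of 26.0 kcal/mol for the barrier came out 11.0 kcal/mol too high. The product side shows a -45.1 kcal/mol reaction energy, and the way back has a 60.1 kcal/mol reverse barrier above the product.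

Where does H3 stand at the saddle point? The optimised structure has lengths of 1.70 Å for C1-H3 and 1.99 Å for C8-C3 and 1.18 Å for C3-H3 at the transition state. The forecast of 1.38 Å for C1-H3 came out 0.32 Å too short. As for the bond that breaks, the forecast of 1.30 Å for C3-H3 came out 0.12 Å too long, which counts as a hit. In terms of bond orders, on average the three forming and breaking bonds stand at 32% of their change in bond order, and this is an early transition state.

Answer: a barrier of 15.0 kcal/mol above the separate reactants at B3LYP-D3/TZVP; a reaction energy of -45.1 kcal/mol at B3LYP-D3/TZVP.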